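`CC[c:3]1[n:1][n:8][cH:5][n:4][n:11]1.CO[C:6]#[CH:10]>>CC[C@:3]12[N:1]=[N:8][C@H:5]([N:4]=[N:11]1)[C:6](OC)=[CH:10]2`

`Br[c:3]1[n:1][n:8][cH:5][n:4][n:11]1.CO[C:6]#[CH:10]>>CO[C:6]1=[CH:10][C@:3]2(Br)[N:1]=[N:8][C@H:5]1[N:4]=[N:11]2`

Read from left to right, both reactions drawn here are of one class: each is a Diels-Alder reaction of an azine with an alkyne.

Both reactions share the same alkyne and the same ring skeleton. The alkyne is methoxyacetylene, with the methoxy group on C6 and a hydrogen on C10. The azine is a six-membered ring of four nitrogens and two carbons, closed in the sequence C3, N1, N8, C5, N4, N11, with a hydrogen on C5. In both members two bonds form, C3-C10 and C5-C6, and the two alkyne carbons thereby span the ring carbons that stand opposite each other. No bond breaks as drawn; the remaining changes are changes of bond order. C3-N1, C3-N11, N4-C5 and N8-C5 drop to single bonds, N1-N8 and N11-N4 rise to double bonds, and the triple bond C10-C6 becomes a double bond. The one group that is changed sits on C3, an atom that gains a bond: the ethyl member has an ethyl group there, the bromo member a bromine atom. Each product is a bicycle with C3 and C5 as bridgeheads, linked by three two-atom bridges: N1-N8, N11-N4 and C10-C6, each drawn as a double bond. The varied group stays on bridgehead C3, and the methoxy group stays on C6, next to bridgehead C5.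

One set of geometries, from B3LYP-D3(BJ)/def2-SVP, serves both kinds of energy, and the harmonic frequencies come from there too; a gap is called only where it is larger than 1.0 kcal/mol; the two barriers have the same kind of zero: the separated molecules; the level and the medium stay the same throughout: B3LYP-D3(BJ)/def2-SVP, in the gas phase; the free energies are for 298.15 K, each molecule taken as an ideal gas at 1 atm; from two separated molecules a barrier in free energy also counts the free motion that is lost when the two move as one at the saddle point, which the electronic energy leaves out.

For the ethyl member the barrier in electronic energy is 12.5 kcal/mol, for the bromo member it is 12.3 kcal/mol; with 0.2 kcal/mol between the two, the barriers are too close to call.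

The ethyl member's barrier stands at 27.2 kcal/mol and the bromo member's at 25.5 kcal/mol in free energy, a gap of 1.7 kcal/mol with the bromo member as the lower.

The barriers move by +14.7 kcal/mol for the ethyl member and by +13.2 kcal/mol for the bromo member between electronic energy and free energy; the bromo member's barrier less the ethyl member's makes a gap of -0.2 kcal/mol before the change and of -1.7 kcal/mol after, a move of 1.5 kcal/mol.

Among 50 counted pairs that 50 reactions of the class form, by size, the median move is 13.6 kcal/mol for a barrier and 1.3 kcal/mol for a gap, and eight gaps of ten move by 1.7 kcal/mol or less; among the 22 pairs with a called gap in electronic energy the order is the same in free energy for 13, the other way round for none and too close to call for 9; this pair is one of those counted.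

For a further pair of this class, the gap in free energy is estimated as the gap in electronic energy, plus or minus 1.7 kcal/mol in eight cases of ten; the barriers themselves move at least twice as far: 13.6 kcal/mol in the median against 1.3 kcal/mol; these numbers leave aside how near the harmonic treatment comes to the truth.

With 1.5 kcal/mol, the move of this pair's gap lies within the allowance of 1.7 kcal/mol; in electronic energy the two are too close to call; in free energy the bromo member has the lower barrier.

How often such an estimate holds was counted on some computed cases of the class; for further cases it may hold less often.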